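`C[C@H:7](c1ccoc1)[OH:9].C1C[C:5](=[O:6])C1>>C[C:7](c1ccoc1)=[O:9].C1C[CH:5]([OH:6])C1`

`C[C@H:7](c1ncco1)[OH:9].C1C[C:5](=[O:6])C1>>C[C:7](c1ncco1)=[O:9].C1C[CH:5]([OH:6])C1`

Each of the two reactions drawn here, read from left to right, is an uncatalysed transfer of two hydrogens from an alcohol to a carbonyl group.

Both the 3-furyl member and the oxazol-2-yl member use the same ketone, cyclobutanone, a four-membered carbon ring with C5 as the carbonyl carbon and O6 as its oxygen. Both also start from a secondary alcohol of the same outline: C7 carries a methyl group, the hydroxyl oxygen O9, the hydrogen H7 and a five-membered ring, and O9 carries the hydrogen H9. In each reaction H7 moves from C7 to C5, so H7-C7 breaks and H7-C5 forms. H9 moves from O9 to O6, so O9-H9 breaks and H9-O6 forms. C7-O9 rises to a double bond, and C5-O6 drops to a single bond. The one group that is changed is the five-membered ring. In the 3-furyl member it is a furan ring, joined through a ring carbon that is not next to the ring oxygen. In the oxazol-2-yl member it is an oxazole ring, joined through the carbon that lies between the ring oxygen and the ring nitrogen. In both, this group sits directly on C7, a reacting atom whose bond to H7 breaks. The products are cyclobutanol and a methyl ketone with C7 as its carbonyl carbon and the ring still attached.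

Each structure is optimised at B3LYP-D3(BJ)/def2-SVP, and the harmonic frequencies are computed on it at the same level; a gap is called only where it is larger than 1.0 kcal/mol; a barrier means, for both members, the height above the separated molecules; the level and the medium stay the same throughout: B3LYP-D3(BJ)/def2-SVP, in the gas phase; the zero-point-corrected energy is the electronic energy plus the zero-point energy of the harmonic vibrations.

For the 3-furyl member the barrier in electronic energy is 17.7 kcal/mol, for the oxazol-2-yl member it is 21.5 kcal/mol: the 3-furyl member has the lower barrier, by 3.8 kcal/mol.

In the zero-point-corrected energy the calculation gives 15.0 kcal/mol for the 3-furyl member and 18.9 kcal/mol for the oxazol-2-yl member, a gap of 3.9 kcal/mol with the 3-furyl member as the lower.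

From electronic energy to the zero-point-corrected energy the 3-furyl member's barrier moves by -2.7 kcal/mol and the oxazol-2-yl member's by -2.6 kcal/mol; taken as the oxazol-2-yl member's barrier less the 3-furyl member's, the gap is +3.8 kcal/mol in electronic energy and +3.9 kcal/mol in the zero-point-corrected energy, a move of 0.1 kcal/mol.

With 250 pairs of 226 reactions of this class counted, by size, the median move is 2.5 kcal/mol for a barrier and 0.2 kcal/mol for a gap, and eight gaps of ten move by 0.3 kcal/mol or less; of the 136 pairs whose gap is called in electronic energy, the order in the zero-point-corrected energy is the same in 118, the reverse in none and too close to call in 18; this pair is one of those counted.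

When a further pair of the class is taken up, the gap in electronic energy carries over to the zero-point-corrected energy as it is, within 0.3 kcal/mol in eight cases of ten; against a gap's 0.2 kcal/mol, a barrier's own median move is 2.5 kcal/mol: twice as much or more; these numbers are on the change of the kind of energy alone, not on how true the harmonic treatment is.

This pair's gap moves by 0.1 kcal/mol, within the allowance of 0.3 kcal/mol; the order of the two holds, with the 3-furyl member the lower in electronic energy as in the zero-point-corrected energy.

How often such an estimate holds was counted on some computed cases of the class; for further cases it may hold less often.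

Outside that comparison, on the same geometries, the more reliable ωB97M-V/def2-TZVP gives electronic barriers of 26.9 kcal/mol for the 3-furyl member and 31.1 kcal/mol for the oxazol-2-yl member.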